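In `N#C[C:3]1=[CH:4][CH:5]=[CH:2]C1` the cyano group sits on C3, and C3 is one end of the diene: C3-C4 and C5-C2 are drawn double, and a ring methylene links C2 back to C3. The other end, C2, carries a hydrogen. In `[CH:8]#[C:6]C(=O)OCC` the ester group sits on the alkyne carbon C6, while C8 carries a hydrogen. The reaction as drawn is `N#C[C:3]1=[CH:4][CH:5]=[CH:2]C1.CCOC(=O)[C:6]#[CH:8]>>CCOC(=O)[C:6]1=[CH:8][C@:3]2(C#N)C[C@H:2]1[CH:5]=[CH:4]2`. Two bonds form, C3-C8 and C2-C6. C3-C4 and C5-C2 each drop to a single bond, C6-C8 drops from a triple to a double bond, and C4-C5 rises to a double bond. At the transition state the reacting atoms form a ring of six atoms. The step drawn here, read from left to right, is a Diels-Alder reaction with an alkyne as the dienophile. Turning an acyl group about its bond to the alkyne carbon can give more than one saddle point, and only one of them is given here, so its barrier is not shown to be the lowest; in a check of twelve reactions of ester and ketone alkynes (b3lyp-d3bj with def2-svp, three starts each, one group turned) two or three were found, the next about as high as the lowest on ten.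

The forecaster reasoned that the ester group would make the alkyne a good partner by lowering its empty orbital. It thought that the cyano group on C3 would pull electron density out of the diene and make the pairing less complementary. A barrier above that of a simple diene was therefore expected. For the energy of the whole step, the forecaster judged that trading pi bonds for new sigma bonds would be strongly exothermic, and that an alkyne partner would give more than an alkene. The bridged skeleton of the product was thought to trim that release somewhat.

Numbers can now be attached to the step. Unless something else is named, an energy here is an electronic energy at ωB97M-V/def2-TZVP on geometries from B3LYP-D3(BJ)/def2-SVP in the gas phase and a barrier is counted from the separated molecules. The calculation gives a barrier of 16.6 kcal/mol in electronic energy above the separated molecules at ωB97M-V/def2-TZVP//B3LYP-D3(BJ)/def2-SVP in the gas phase. The blind forecast of 20.0 kcal/mol for the barrier in electronic energy above the separated molecules at ωB97M-V/def2-TZVP//B3LYP-D3(BJ)/def2-SVP in the gas phase proved 3.4 kcal/mol too high.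

That figure depends on where the count begins. The two partners also form a complex at the reactant end of the path, and this minimum is a starting point of its own. Here the climb comes out as a barrier of 23.0 kcal/mol in electronic energy above the complex of the two partners at ωB97M-V/def2-TZVP//B3LYP-D3(BJ)/def2-SVP in the gas phase. Counted from the complex of the two partners the barrier in electronic energy at B3LYP-D3(BJ)/def2-SVP in the gas phase is 8.6 kcal/mol higher than counted from the separated molecules. One caution: in a basis of this size each partner borrows the other's basis functions once the two are close, which lowers the complex and the transition state by a few kcal/mol against the separated molecules (basis-set superposition).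

The saddle point and the minima can also be scored again with other methods, on unchanged geometries. With the saddle point and the minima on both sides kept as optimised at B3LYP-D3(BJ)/def2-SVP, the barrier in electronic energy above the separated molecules in the gas phase comes to 12.6 kcal/mol at B3LYP-D3(BJ)/def2-SVP, 15.5 kcal/mol at M06-2X/6-311+G(d,p), 9.8 kcal/mol at PBE0-D3(BJ)/def2-SVP, 12.1 kcal/mol at PBE0-D3(BJ)/def2-TZVP and 16.6 kcal/mol at ωB97M-V/def2-TZVP. Each value can then be read against the first in that row. With B3LYP-D3(BJ)/def2-SVP as the reference, M06-2X/6-311+G(d,p)//B3LYP-D3(BJ)/def2-SVP gives a barrier, counted from the separated molecules, that is 2.9 kcal/mol higher, in electronic energy in the gas phase. Next, with B3LYP-D3(BJ)/def2-SVP as the reference, PBE0-D3(BJ)/def2-SVP//B3LYP-D3(BJ)/def2-SVP gives a barrier, counted from the separated molecules, that is 2.8 kcal/mol lower, in electronic energy in the gas phase. Last, with B3LYP-D3(BJ)/def2-SVP as the reference, PBE0-D3(BJ)/def2-TZVP//B3LYP-D3(BJ)/def2-SVP moves the barrier, counted from the separated molecules, by no more than 0.5 kcal/mol, in electronic energy in the gas phase: the two values count as about the same.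

The path leads to the bicyclic product `CCOC(=O)C1=C[C@@]2(C#N)C=C[C@@H]1C2`. The step has a reaction energy that comes to -32.3 kcal/mol in electronic energy between the minima at the two ends of the path at ωB97M-V/def2-TZVP//B3LYP-D3(BJ)/def2-SVP in the gas phase. The same path has a reaction energy that comes to -27.8 kcal/mol in electronic energy between the minima at the two ends of the path at B3LYP-D3(BJ)/def2-SVP in the gas phase. The step also has a reaction energy that comes to -39.2 kcal/mol in electronic energy between the separate, relaxed molecules of the two sides at ωB97M-V/def2-TZVP//B3LYP-D3(BJ)/def2-SVP in the gas phase. The blind forecast of -38.0 kcal/mol for the reaction energy in electronic energy between the separate, relaxed molecules of the two sides at ωB97M-V/def2-TZVP//B3LYP-D3(BJ)/def2-SVP in the gas phase proved 1.2 kcal/mol too high, which counts as a hit.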